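What does "the barrier" of the step `CC(C)C[N:7](C)C.C[CH2:2][Cl:4]>>CC(C)C[N+:7](C)(C)[CH2:2]C.[Cl-:4]` amount to, and which numbers can rightly be quoted under that word?

N7 in `CC(C)C[N:7](C)C` carries two methyl groups and an isobutyl group and has no formal charge. C2 in `C[CH2:2][Cl:4]` carries a methyl group and Cl4. On the product side, N7 in `C[CH2:2][N+:7](C)(C)CC(C)C` bears four carbon groups, among them the ethyl group that contains C2, and a positive formal charge, while Cl4 stands alone as `[Cl-:4]`. N7-C2 forms and C2-Cl4 breaks in the same step. The step drawn here, read from left to right, is a Menshutkin reaction (an amine with an alkyl halide).

Three questions are open. How high does the saddle point of this step stand above the two separated molecules? How far does that figure move when the kind of energy changes? And how far does it move when the method changes on the same geometries?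

Energies are given in electronic energy at ωB97M-V/def2-TZVP//B3LYP-D3(BJ)/ma-def2-SVP (with p functions on hydrogen) in a conductor-like polarizable continuum model of acetonitrile, unless something else is named, and a barrier is counted from the separated molecules; the geometries were optimised in that medium too. Taken in those terms, the step has a 17.4 kcal/mol barrier in electronic energy above the separated molecules at ωB97M-V/def2-TZVP//B3LYP-D3(BJ)/ma-def2-SVP (with p functions on hydrogen) in a conductor-like polarizable continuum model of acetonitrile.

The kinds of energy form a ladder, and the bare electronic energy is its first rung. Zero-point energy is the vibrational energy that every molecule retains even at absolute zero. With that term included, the step has an 18.3 kcal/mol barrier in electronic energy with zero-point energy above the separated molecules at ωB97M-V/def2-TZVP//B3LYP-D3(BJ)/ma-def2-SVP (with p functions on hydrogen) in a conductor-like polarizable continuum model of acetonitrile. Going from electronic energy to electronic energy with zero-point energy at B3LYP-D3(BJ)/ma-def2-SVP (with p functions on hydrogen) in a conductor-like polarizable continuum model of acetonitrile moves the barrier, counted from the separated molecules, by 0.9 kcal/mol, which counts as about the same.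

Enthalpy is the next rung, and here the calculation arrives at an 18.4 kcal/mol barrier in enthalpy above the separated molecules at ωB97M-V/def2-TZVP//B3LYP-D3(BJ)/ma-def2-SVP (with p functions on hydrogen) in a conductor-like polarizable continuum model of acetonitrile.

What happens at the free energy? The harmonic treatment comes first and yields a 29.6 kcal/mol barrier in free energy (harmonic, 1 atm) above the separated molecules at ωB97M-V/def2-TZVP//B3LYP-D3(BJ)/ma-def2-SVP (with p functions on hydrogen) in a conductor-like polarizable continuum model of acetonitrile. Going from electronic energy to free energy (harmonic, 1 atm) at B3LYP-D3(BJ)/ma-def2-SVP (with p functions on hydrogen) in a conductor-like polarizable continuum model of acetonitrile raises the barrier, counted from the separated molecules, by 12.2 kcal/mol.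

What does the treatment of the low modes do to that figure? With the Grimme treatment, the step shows a 30.5 kcal/mol barrier in free energy (low modes after Grimme, 1 atm) above the separated molecules at ωB97M-V/def2-TZVP//B3LYP-D3(BJ)/ma-def2-SVP (with p functions on hydrogen) in a conductor-like polarizable continuum model of acetonitrile. Going from electronic energy to free energy (low modes after Grimme, 1 atm) at B3LYP-D3(BJ)/ma-def2-SVP (with p functions on hydrogen) in a conductor-like polarizable continuum model of acetonitrile raises the barrier, counted from the separated molecules, by 13.1 kcal/mol.

The standard state remains as the last choice on the ladder. In the harmonic treatment, the new standard state brings a 27.7 kcal/mol barrier in free energy (harmonic, 1 M) above the separated molecules at ωB97M-V/def2-TZVP//B3LYP-D3(BJ)/ma-def2-SVP (with p functions on hydrogen) in a conductor-like polarizable continuum model of acetonitrile. Going from electronic energy to free energy (harmonic, 1 M) at B3LYP-D3(BJ)/ma-def2-SVP (with p functions on hydrogen) in a conductor-like polarizable continuum model of acetonitrile raises the barrier, counted from the separated molecules, by 10.3 kcal/mol.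

With the Grimme treatment and that same standard state, the step stands at a 28.6 kcal/mol barrier in free energy (low modes after Grimme, 1 M) above the separated molecules at ωB97M-V/def2-TZVP//B3LYP-D3(BJ)/ma-def2-SVP (with p functions on hydrogen) in a conductor-like polarizable continuum model of acetonitrile. Going from electronic energy to free energy (low modes after Grimme, 1 M) at B3LYP-D3(BJ)/ma-def2-SVP (with p functions on hydrogen) in a conductor-like polarizable continuum model of acetonitrile raises the barrier, counted from the separated molecules, by 11.2 kcal/mol.

The third question keeps the geometries as they are and changes only the method applied to them. On the geometries optimised at B3LYP-D3(BJ)/ma-def2-SVP (with p functions on hydrogen), the saddle point's and those of the minima on both sides, the barrier in electronic energy above the separated molecules in a conductor-like polarizable continuum model of acetonitrile comes to 9.1 kcal/mol at B3LYP-D3(BJ)/ma-def2-SVP (with p functions on hydrogen), 12.4 kcal/mol at B3LYP-D3(BJ)/def2-TZVP, 17.6 kcal/mol at M06-2X/def2-TZVP and 17.4 kcal/mol at ωB97M-V/def2-TZVP.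

Where does the step lead once the saddle point is passed? The path shows a -27.1 kcal/mol reaction energy in electronic energy between the minima at the two ends of the path at B3LYP-D3(BJ)/ma-def2-SVP (with p functions on hydrogen) in a conductor-like polarizable continuum model of acetonitrile. The step has a -22.7 kcal/mol reaction energy in electronic energy between the minima at the two ends of the path at ωB97M-V/def2-TZVP//B3LYP-D3(BJ)/ma-def2-SVP (with p functions on hydrogen) in a conductor-like polarizable continuum model of acetonitrile.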